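Student: Which way round does `[O-][N+]#CC(F)(F)F` add across `CO/C=C/[N+](=O)[O-]`, and what does each orientation look like on its way to the ring?

Tutor: Let us begin with the drawings and with what sits on each reacting atom. In `FC(F)(F)[C:7]#[N+:5][O-:8]` the carbon C7 carries the trifluoromethyl group and is joined to N5, which bears a formal positive charge. N5 in turn holds O8, the atom with the formal negative charge. The two ends of that chain, C7 and O8, are the atoms that take new bonds. In `CO/[CH:6]=[CH:2]/[N+](=O)[O-]` the double bond runs between C6 and C2. C6 carries the methoxy group, C2 carries the nitro group, and each of them also keeps one hydrogen.

The fork is easy to state: C7 can go to either alkene carbon, and O8 takes the other one. On the nitro-bearing carbon at oxygen path, C7-C6 forms and O8-C2 forms, as `FC(F)(F)[C:7]#[N+:5][O-:8].CO/[CH:6]=[CH:2]/[N+](=O)[O-]>>CO[C@H:6]1[C:7](C(F)(F)F)=[N:5][O:8][C@@H:2]1[N+](=O)[O-]` shows. On the nitro-bearing carbon at carbon path, C7-C2 forms and O8-C6 forms, as `FC(F)(F)[C:7]#[N+:5][O-:8].CO/[CH:6]=[CH:2]/[N+](=O)[O-]>>CO[C@@H:6]1[O:8][N:5]=[C:7](C(F)(F)F)[C@H:2]1[N+](=O)[O-]` shows. Either way two bonds form and a ring of five atoms closes, made of C7, N5, O8, C6 and C2. In both rings C7-N5 drops to a double bond and C6-C2 drops to a single bond. The products differ in what stands beside what. In `CO[C@H:6]1[C:7](C(F)(F)F)=[N:5][O:8][C@@H:2]1[N+](=O)[O-]` the nitro-bearing carbon is bonded to the ring oxygen, and the methoxy-bearing carbon is bonded to C7. In `CO[C@@H:6]1[O:8][N:5]=[C:7](C(F)(F)F)[C@H:2]1[N+](=O)[O-]` the carbon C6 holds both the methoxy group and the ring oxygen, and the nitro-bearing carbon is bonded to C7.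

Here is what a forecaster expected with nothing but these structures to go on. The forecaster reasoned that the trifluoromethyl group would make C7 markedly electrophilic. The forecaster reasoned that the methoxy oxygen would push electron density through the double bond onto C2. The forecaster argued that this match would favour C7-C2 and would leave O8 to close onto C6. The forecaster thought that the methoxy lone pair would support the charge developing at C6. The forecaster judged that C2 would be a poor partner for O8 in the alternative path. The forecaster expected that the nitro-bearing carbon at carbon path would have the lower barrier, and that the gap would be clear but not huge.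

Unless something else is named, an energy here is an electronic energy at ωB97M-V/def2-TZVP on geometries from B3LYP-D3(BJ)/def2-SVP in the gas phase, and a barrier is counted from the separated molecules. In the calculation, on the direction of addition, the blind forecast that the nitro-bearing carbon at carbon path would have the lower barrier holds: the barrier in electronic energy above the separated molecules at ωB97M-V/def2-TZVP//B3LYP-D3(BJ)/def2-SVP in the gas phase on the nitro-bearing carbon at oxygen path, 17.3 kcal/mol, is higher than that on the nitro-bearing carbon at carbon path, 12.0 kcal/mol. The blind forecast of 3.0 kcal/mol for the gap by which the nitro-bearing carbon at carbon path would lie below the other, both barriers taken in electronic energy above the separated molecules at ωB97M-V/def2-TZVP//B3LYP-D3(BJ)/def2-SVP in the gas phase, came out 2.3 kcal/mol too small.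

Now follow each path to its transition state, where the reacting atoms form a ring of five atoms. Take the one where C7 meets C6. The optimised structure has 2.05 Å for C7-C6 and 2.35 Å for O8-C2 at the transition state of the nitro-bearing carbon at oxygen path. The rival one, where C7 meets C2, has 2.18 Å for C7-C2 and 2.48 Å for O8-C6 at the transition state of the nitro-bearing carbon at carbon path.

Between these two paths, the nitro-bearing carbon at carbon path is favoured over the nitro-bearing carbon at oxygen path, of the paths computed, and the barrier in electronic energy above the separated molecules at ωB97M-V/def2-TZVP//B3LYP-D3(BJ)/def2-SVP in the gas phase of the nitro-bearing carbon at oxygen path lies 5.3 kcal/mol above that of the nitro-bearing carbon at carbon path.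

What sets the two saddle points apart? We need one convention to answer that: bond orders are Wiberg bond orders in the IAO basis, at B3LYP-D3(BJ)/def2-SVP. How far have the forming bonds come at each of them? The mean share of their change in bond order that the two forming bonds have made at the transition state of the nitro-bearing carbon at carbon path, 24%, is smaller than that at the transition state of the nitro-bearing carbon at oxygen path, 31%. The transition state is early in both paths.

How evenly do the two forming bonds move at each saddle point? The synchronicity at the transition state of the nitro-bearing carbon at oxygen path, 0.71, is smaller than that at the transition state of the nitro-bearing carbon at carbon path, 0.77. For the pair of bonds on one of these paths the calculation also gives a sequence: at the transition state of the nitro-bearing carbon at oxygen path, O8-C2 is less advanced than C7-C6.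

What of the two products, measured against the starting molecules? The reaction energy in electronic energy between the separate, relaxed molecules of the two sides at ωB97M-V/def2-TZVP//B3LYP-D3(BJ)/def2-SVP in the gas phase on the nitro-bearing carbon at carbon path, -51.8 kcal/mol, is lower than that on the nitro-bearing carbon at oxygen path, -46.1 kcal/mol.

Finally, the calculation offers a second comparison of the barriers, in which the barrier in electronic energy above the separated molecules at B3LYP-D3(BJ)/def2-SVP in the gas phase on the nitro-bearing carbon at carbon path, 6.7 kcal/mol, is lower than that on the nitro-bearing carbon at oxygen path, 12.0 kcal/mol.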